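`C[BH-:3](C)[O+:5]=[CH:2]c1cccc(F)c1`

Two bonds have to change in this step: H3-C2 forms and B3-H3 breaks. The reaction as drawn is `C[BH-:3](C)[O+:5]=[CH:2]c1cccc(F)c1>>C[B:3](C)[O:5][CH2:2]c1cccc(F)c1`. The step drawn here, read from left to right, is a hydride shift from boron to carbon in the Lewis adduct of a borane and a carbonyl compound. On the left, B3 carries two methyl groups, H3 and O5, and bears a formal negative charge. O5 bears a formal positive charge and is drawn double to C2. C2 also carries one further hydrogen and the benzene ring. On the right, B3 has lost H3 and keeps its two methyl groups and O5, and neither B3 nor O5 bears a formal charge. C2 now carries O5, the ring and two hydrogens, one of them the former H3. B3 thus goes from four neighbours to three, and C2 from three neighbours to four. C2-O5 drops to a single bond. B3-O5 is drawn single on both sides. O5 has B3 and C2 as its two neighbours on both sides. B3 and C2 are both bonded to O5, so H3 moves between two atoms that share a neighbour. The ring has six carbon atoms and one fluorine substituent. The fluorine stands meta to the ring carbon that bears C2. The ring and the two methyl groups are drawn alike on both sides.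

What follows is electronic energy at B3LYP-D3(BJ)/def2-SVP in the gas phase wherever nothing else is named, with each barrier counted from the minimum at the reactant end of the path. By bond order is meant the Wiberg bond order in the IAO basis. The account now follows the path from the reactant end to the product end. Where on that path does the transition state lie? The transition state lies at 21% of the stretch of the path in which the bonds change. The atoms to look at there are B3, H3 and C2: at 21% of the stretch of the path in which the bonds change the electronic energy at B3LYP-D3(BJ)/def2-SVP in the gas phase is 12.7 kcal/mol above the minimum at the reactant end of the path, with H3-C2 at 1.95 Å (bond order 0.10), B3-H3 at 1.26 Å (0.78). How high is the climb to that point? The calculation gives a barrier in electronic energy above the minimum at the reactant end of the path at B3LYP-D3(BJ)/def2-SVP in the gas phase that comes to 12.7 kcal/mol. Beside it stands a barrier in electronic energy above the minimum at the reactant end of the path at ωB97M-V/def2-TZVP//B3LYP-D3(BJ)/def2-SVP in the gas phase that comes to 11.9 kcal/mol. How far have the bond changes come at the transition state? Judged by how far the bond changes have come at the transition state, 14% on average (under 40% early, over 60% late), the transition state is early; the per cent of the stretch says where it lies on the way, which is another measure. The path has a single stage.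

Then the same three atoms come up again at a second point of the path: at 77% of the stretch of the path in which the bonds change the electronic energy at B3LYP-D3(BJ)/def2-SVP in the gas phase is 12.1 kcal/mol below the minimum at the reactant end of the path, with H3-C2 at 1.14 Å (bond order 0.79), B3-H3 at 1.75 Å (0.10). At 77% of that stretch the path is not yet at its end: the energy there lies 28.5 kcal/mol above the minimum at the product end of the path. The step has a reaction energy of -40.6 kcal/mol in electronic energy between the minima at the two ends of the path at B3LYP-D3(BJ)/def2-SVP in the gas phase.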